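`C/C=[C:7](/N)[C:1](C)(O)[C-:8]=[NH2+:6]`

On the board we have two bonds to deal with: C8-C7 has to be made, and C1-C7 has to be broken. Here is the reaction as drawn, `C/C=[C:7](/N)[C:1](C)(O)[C-:8]=[NH2+:6]>>C/C=[C:7](N)\[C:8]([NH2:6])=[C:1](/C)O`, and we take the two sides in turn.

On the left, C1 is a saturated carbon with four partners: a methyl group, a hydroxyl group, C7 and C8. C7 carries an amino group and a double bond to the carbon that bears the second methyl group. C8 is drawn with a formal negative charge and a double bond to N6, and N6 has a formal positive charge. On the right, both formal charges are gone. C7 is now bonded to C8, with its amino group and its double bond still in place, and C1 keeps its methyl and hydroxyl groups. So the unit around C7 has to move from C1 to the neighbouring carbon.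

Two further bonds change in the same step. C8-N6 drops to a single bond, which makes N6 an amino nitrogen, and C8-C1 rises to a double bond. In the transition state of the calculation, C1, C7 and C8 form a three-membered ring, and C8-N6 lies outside it.

That leaves us with several open questions. Where on the path does the transition state lie? How high is it? Do C8-C7 and C1-C7 change together or one after the other? Does anything stop along the way as an intermediate? And where does the reaction end up in energy?

We need two conventions on the board before we walk the path. Energies are given in electronic energy at B3LYP-D3(BJ)/def2-SVP in the gas phase, unless something else is named, and a barrier is counted from the minimum at the reactant end of the path. Bond orders are Wiberg bond orders in the IAO basis.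

Now for the place of the saddle point. The transition state comes at 43% of the stretch of the path in which the bonds change. At that place we look at the two bonds on C7, the one being made and the one being broken, and at 43% of the stretch of the path in which the bonds change the electronic energy at B3LYP-D3(BJ)/def2-SVP in the gas phase is 26.8 kcal/mol above the minimum at the reactant end of the path, with C8-C7 at 1.75 Å (bond order 0.57), C1-C7 at 1.81 Å (0.52). Judged by how far the bond changes have come, the transition state is central.

Next we ask about the height of the climb. The calculation puts it at a 26.8 kcal/mol barrier in electronic energy above the minimum at the reactant end of the path at B3LYP-D3(BJ)/def2-SVP in the gas phase. Beside it we place a 29.0 kcal/mol barrier in electronic energy above the minimum at the reactant end of the path at ωB97M-V/def2-TZVP//B3LYP-D3(BJ)/def2-SVP in the gas phase.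

Back to the two bonds on C7, and to the question of their order. C8-C7 reaches half of its change at 40% of the stretch of the path in which the bonds change, and C1-C7 reaches half of its change at 45% of that stretch.

What about an intermediate? The path runs in one stage.

Past the saddle point, we keep our eyes on the same two bonds and go to the close of the stretch in which they change. At 98% of the stretch of the path in which the bonds change the electronic energy at B3LYP-D3(BJ)/def2-SVP in the gas phase is 0.5 kcal/mol below the minimum at the reactant end of the path, with C8-C7 at 1.51 Å (bond order 0.98), C1-C7 at 2.23 Å (0.06). The point at 98% of that stretch is not the path's end: its energy stands 37.0 kcal/mol above the minimum at the product end of the path. The step as a whole has a reaction energy of -37.5 kcal/mol in electronic energy between the minima at the two ends of the path at B3LYP-D3(BJ)/def2-SVP in the gas phase.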